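In `CCCC[C@H:6]([CH3:5])[O:1][C:8](SC)=[S:3]>>CCCC[CH:6]=[CH2:5].CS[C:8](=[O:1])[SH:3]`, C6 carries a butyl chain, one hydrogen and O1, and next to it stands C5, the carbon of a methyl group that bears H5. The step drawn here, read from left to right, is a Chugaev elimination. The reactant `CCCC[C@H:6]([CH3:5])[O:1][C:8](=[S:3])SC` is a xanthate ester: O1 links C6 to C8, and C8 carries a methylsulfanyl group and the doubly bonded sulfur S3. C6 is a stereocentre as drawn. The product side has two separate molecules. One is the terminal alkene `[CH2:5]=[CH:6]CCCC`, with C5 as its methylene end and C6 as its inner alkene carbon, which bears the butyl chain and one hydrogen. The other is `CS[C:8](=[O:1])[SH:3]`, where the carbonyl carbon C8 stands between two sulfurs: that of the methylsulfanyl group and S3, which now bears the former H5. On the product side, H5-S3 is the new bond, while H5-C5 and C6-O1 are gone. H5 passes from C5 to S3. C5-C6 rises to a double bond. O1-C8 rises to a double bond. C8-S3 drops to a single bond. At the transition state, H5, C5, C6, O1, C8 and S3 form a ring of six atoms. The geometries come from B3LYP-D3(BJ)/def2-SVP and stay the same at both levels; a reaction energy is the difference between the separate, relaxed molecules of the two sides; electronic energies in the gas phase are used throughout. At B3LYP-D3(BJ)/def2-SVP this step's reaction energy is 15.2 kcal/mol; at ωB97M-V/def2-TZVP it is 12.6 kcal/mol: the reaction energy shifts by -2.6 kcal/mol. Within the class, over 224 counted steps, the median shift is -2.2 kcal/mol, with eight of ten between -3.4 kcal/mol and -0.6 kcal/mol; this step, one of those counted, lies inside that span. For a further step of this class, the estimate of the reaction energy at ωB97M-V/def2-TZVP is the value at B3LYP-D3(BJ)/def2-SVP less 2.2 kcal/mol, allowing 1.6 kcal/mol (how far that span reaches from its median); such a margin covers the move from one level to the other and says nothing of the error left at the second; in this class the margin exceeds half of the median shift (1.6 kcal/mol against 2.2 kcal/mol): eight of ten counted steps shift the same way, by anything from -3.4 kcal/mol to -0.6 kcal/mol, so the rule gives the direction rather than the size. For this step the rule yields 15.2 kcal/mol less 2.2 kcal/mol, that is 13.0 kcal/mol; at ωB97M-V/def2-TZVP the calculation gives 12.6 kcal/mol, a gap of 0.4 kcal/mol, inside the margin; without the median shift the two values lie 2.6 kcal/mol apart.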